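Look at this step with me: `C[N:5]([CH2:3][CH:7]=[CH2:1])[C:2](c1ccc(O)cc1)=[CH2:4]>>C/[N:5]=[C:2](\c1ccc(O)cc1)[CH2:4][CH2:1][CH:7]=[CH2:3]`.

The forecaster thought at once of a concerted step through a cycle of six atoms. The step drawn here, read from left to right, is a Claisen-type [3,3]-sigmatropic rearrangement of an allyl vinyl or allyl aryl ether, sulfide or amine.

Now read the labels with me. N5 carries a methyl group and is bonded to C2 and to C3, and C3 is the end of the allyl chain C3, C7, C1. C2 bears the hydroxyphenyl ring and is double bonded to the methylene end C4. What has to change? C4-C1 forms and N5-C3 breaks, while C2-N5 and C3-C7 each rise to a double bond, and C4-C2 and C7-C1 each drop to a single bond. The reacting atoms form a ring of six atoms, and at the saddle point that ring is a chair.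

Where can someone go from here with no computer at hand? The forecaster reasoned that the nitrogen would be electron-rich and that the hydroxyphenyl ring would add electron density at C4. It expected positive character to develop on C2 and N5 as N5-C3 lengthened. The forecaster argued that this polarization should lower the barrier relative to an all-carbon shift. It reasoned that gaining a carbon-nitrogen double bond should give the step a strong driving force. The forecaster concluded that such a step should have an early transition state, with N5-C3 only modestly stretched and C4-C1 still long. It guessed one figure for the barrier and one distance each for C4-C1 and N5-C3, and it pictured the transition state as early.

So what does the calculation say? Start with the bond that breaks. The reactant has N5-C3 at 1.45 Å at the reactant end of the path, and the optimised saddle point has N5-C3 at 1.91 Å at the transition state. The forecast of 1.95 Å for N5-C3 was 0.04 Å too long, which counts as a hit.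

Now turn to the bond that forms. The optimised structures have C4-C1 at 1.54 Å at the product end of the path and C4-C1 at 2.11 Å at the transition state. On this distance: the forecast of 2.25 Å for C4-C1 was 0.14 Å too long, which counts as a hit.

What about the electrons? The charges are IAO charges and the bond orders are of Wiberg's kind, in the IAO basis, at B3LYP-D3(BJ)/def2-SVP. The calculation places C4 with a charge of -0.39 e at the reactant end of the path and C4 with a charge of -0.29 e at the transition state. Its new partner has C1 with a charge of -0.29 e at the reactant end of the path and C1 with a charge of -0.22 e at the transition state. Across the ring you find N5 with a charge of -0.19 e at the reactant end of the path and N5 with a charge of -0.26 e at the transition state. N5 grows more negative, so the forecast that it would develop positive character does not hold. Its departing partner has C3 with a charge of -0.14 e at the reactant end of the path and C3 with a charge of -0.18 e at the transition state.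

How far have the bonds come at the saddle point? Look at the two that form and break, with a C4-C1 bond order of 0.45 and an N5-C3 bond order of 0.53. Around the ring come a C2-N5 bond order of 1.39 and a C4-C2 bond order of 1.39. Beside them stand a C3-C7 bond order of 1.38 and a C7-C1 bond order of 1.47. C4-C1 has made 45% of its change in bond order, and N5-C3 has made 47% of its change in bond order. The two forming and breaking bonds have made 46% of their change in bond order on average. At the transition state, N5-C3 and C4-C1 are about equally far along, with a synchronicity of 0.98 at the transition state. The path has a single stage. On where the transition state sits: the blind forecast that the transition state would be early does not hold: this is a central transition state.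

What does all this cost? What follows is electronic energy at M06-2X/def2-TZVP on geometries from B3LYP-D3(BJ)/def2-SVP in the gas phase wherever nothing else is named, with each barrier counted from the reactant at its lowest located minimum. Overall the step comes with a reaction energy of -5.6 kcal/mol in electronic energy between the separate, relaxed molecules of the two sides at M06-2X/def2-TZVP//B3LYP-D3(BJ)/def2-SVP in the gas phase. The climb to the saddle point comes out as a barrier of 40.5 kcal/mol in electronic energy above the reactant at its lowest located minimum at M06-2X/def2-TZVP//B3LYP-D3(BJ)/def2-SVP in the gas phase. The blind forecast of 27.0 kcal/mol for the barrier in electronic energy above the reactant at its lowest located minimum at M06-2X/def2-TZVP//B3LYP-D3(BJ)/def2-SVP in the gas phase was 13.5 kcal/mol too low.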